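`C[C:6](=[CH:3][CH-:9][N+:4](c1ccc([N+](=O)[O-])cc1)=[CH2:10])[CH3:5]>>C[C:6](/[CH:3]=[CH:9]\[N:4](c1ccc([N+](=O)[O-])cc1)[CH3:10])=[CH2:5]`

`C[C:6](=[CH:3][CH-:9][N+:4](C1CC1)=[CH2:10])[CH3:5]>>C[C:6](/[CH:3]=[CH:9]\[N:4](C1CC1)[CH3:10])=[CH2:5]`

Taken from left to right as drawn, each of the two reactions is a [1,6] shift of hydrogen from a methyl group, cis to the dipole on the far carbon of the vinyl group, to the methylene end of a vinyl azomethine ylide, giving an N-methyl-1-aminodiene.

Single change between the two structures: the group on N4, a 4-nitrophenyl ring in the 4-nitrophenyl member and a cyclopropyl ring in the cyclopropyl member. The rest of the drawing is shared, so one account covers both. Left-hand side: the ylide, with a formal plus on N4 and a formal minus on C9, C10 as the methylene end on N4, and C5 as a methyl group on C6 that carries H5. Right-hand side: the diene, neutral at N4 and C9, with C10 now a methyl group on N4 and C5 now a methylene end on C6. New on the right-hand side: H5-C10 forms. Gone from the left-hand side: H5-C5 breaks. Along the chain, C5-C6 rises to a double bond and C3-C9 rises to a double bond; C6-C3 drops to a single bond and N4-C10 drops to a single bond. Now the changed group. On both sides it is bonded to N4 through one ring carbon. N4 is an end of N4-C10, so the group stands on an atom whose bond changes. C10, which carries the former H5 on the right-hand side, is the neighbour of N4. C5 stands at the other end of the chain from N4, beyond C9, C3 and C6. In the 4-nitrophenyl member, the nitro group sits on the ring carbon opposite the one bonded to N4.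

At neither level is a structure relaxed again: reactants and products stand as optimised at B3LYP-D3(BJ)/def2-SVP; both reaction energies are defined alike: the difference between the reactant and the product, each at its lowest located minimum, with the left-hand side subtracted; the four reaction energies are electronic energies, computed for the gas phase; lower means more negative or less positive, and a lower member is named only where the two differ by more than 1.0 kcal/mol.

The reaction energies at B3LYP/def2-SVP are -27.1 kcal/mol (the 4-nitrophenyl member) and -21.0 kcal/mol (the cyclopropyl member): a difference of 6.1 kcal/mol, and the 4-nitrophenyl member lies lower.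

Taken at B3LYP-D3(BJ)/def2-SVP, the reaction energy is -28.4 kcal/mol in the 4-nitrophenyl member's case and -21.8 kcal/mol in the cyclopropyl member's; the 4-nitrophenyl member's reaction energy is the lower of the two, by 6.6 kcal/mol.

The cyclopropyl member's reaction energy less the 4-nitrophenyl member's equals the energy of an exchange on paper, in which the cyclopropyl member's reaction runs forwards and the 4-nitrophenyl member's backwards.

The 4-nitrophenyl member's reaction energy shifts by -1.3 kcal/mol between B3LYP/def2-SVP and B3LYP-D3(BJ)/def2-SVP; the cyclopropyl member's shifts by -0.8 kcal/mol; the difference between the two changes by 0.5 kcal/mol, from +6.1 kcal/mol to +6.6 kcal/mol.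

In this class, where 58 pairs of 63 reactions are counted, this change of level shifts a reaction energy by 1.0 kcal/mol and the difference within a pair by 0.4 kcal/mol, median sizes; in eight pairs out of ten the difference changes by at most 1.0 kcal/mol; of 50 pairs with a lower member at B3LYP/def2-SVP, that member is still the lower at B3LYP-D3(BJ)/def2-SVP in 49, the other one in none, and the call is too close in 1; the pairs counted for the class include this pair.

Given a further pair from this class, take the difference as it stands at B3LYP/def2-SVP and use that value at B3LYP-D3(BJ)/def2-SVP: eight pairs out of ten stay within 1.0 kcal/mol; in 49 of the 50 ranked pairs the lower member stays the same; single reaction energies are shifted at least twice as much, 1.0 kcal/mol against 0.4 kcal/mol in the median; the counts compare one setting with the other and give no verdict on either level.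

Carried over unchanged, this pair's difference would be off by 0.5 kcal/mol, within the 1.0 kcal/mol allowed; the 4-nitrophenyl member stays the lower member, at B3LYP/def2-SVP and at B3LYP-D3(BJ)/def2-SVP.

How often such an estimate holds was counted on some computed cases of the class; for further cases it may hold less often.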